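You start from the drawing, with the groups that sit on the reacting atoms: `[CH3:9][OH:5].COc1cccc(/[CH:1]=[N:8]/C)c1>>[CH2:9]=[O:5].COc1cccc([CH2:1][NH:8]C)c1`. The step drawn here, read from left to right, is an uncatalysed transfer of two hydrogens from an alcohol to an imine. What is the alcohol here? It is methanol: C9 carries O5, H9 and two further hydrogens, and O5 carries H5. What sits on the imine? C1 carries one hydrogen of its own and a benzene ring, and that ring has a methoxy group meta to C1. N8, joined to C1 by the double bond, carries a methyl group. Which bonds change? H9 passes from C9 to C1: H9-C9 breaks and H9-C1 forms. H5 passes from O5 to N8: O5-H5 breaks and H5-N8 forms. And what of the two heavy atoms on each side? C9-O5 rises to a double bond, and you have formaldehyde. C1-N8 drops to a single bond, and you have an amine: C1 is a methylene carbon between the ring and N8, and N8 bears the former H5 and its methyl group. Every structure stays as optimised in the gas phase; a solvent model changes the energy alone; a barrier is counted from the separated molecules; every barrier here is an electronic energy at B3LYP-D3(BJ)/def2-SVP. This step's barrier is 20.5 kcal/mol in the gas phase and 21.3 kcal/mol in a conductor-like polarizable continuum model of toluene: the change of medium shifts the barrier by +0.8 kcal/mol. Among the steps counted for the class, 167 in all, eight of ten shifts lie from +0.4 kcal/mol to +1.1 kcal/mol, around a median of +0.8 kcal/mol; this step belongs to those counted and lies within that span. For a further step that belongs to this class, its barrier in the gas phase plus 0.8 kcal/mol stands for the one in the conductor-like model of toluene, in most cases within 0.4 kcal/mol, the span's greatest distance from the median; no error of a continuum model is in that margin, only the spread of the shift. For the step at hand, 20.5 kcal/mol plus 0.8 kcal/mol gives 21.3 kcal/mol, the very value computed in the conductor-like model of toluene, to the tenth; had nothing been added, 0.8 kcal/mol would lie between the two.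

How often such an estimate holds was counted on some computed cases of the class; for further cases it may hold less often.

On the same geometries the more reliable ωB97M-V/def2-TZVP gives this step a gas-phase barrier of 30.9 kcal/mol.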